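`[Au+:6]<-1(<-[CH:5]#[C:2]1CN[C:1](=[O:3])c1sc(SC2CCCCC2)c(c1-c1ccc(Cl)cc1)C#N)<-[P:4](c1ccccc1-c1ccccc1)(C(C)(C)C)C(C)(C)C`

Next to Au6 we draw P4 and the alkyne carbons C5 and C2; from C2 a methylene and an amide nitrogen lead to C1, which carries O3 and a thiophene. Here is the step on our board: `[Au+:6]<-1(<-[CH:5]#[C:2]1CN[C:1](=[O:3])c1sc(SC2CCCCC2)c(c1-c1ccc(Cl)cc1)C#N)<-[P:4](c1ccccc1-c1ccccc1)(C(C)(C)C)C(C)(C)C>>[Au:6](<-[P:4](c1ccccc1-c1ccccc1)(C(C)(C)C)C(C)(C)C)/[CH:5]=[C:2]1\C[NH+]=[C:1]([O:3]1)c1sc(c(c1-c1ccc(Cl)cc1)C#N)SC1CCCCC1`

In the starting complex Au6 holds a biphenylyl di-tert-butylphosphine. The step is the attack of an amide oxygen on an alkyne bound to gold. In the drawing C2-O3 forms while Au6-C2 breaks. Behind both energies and geometries stands the neural network potential OrbMol v2. The system is a singly charged cation, computed without a counterion. Just this one step of the cycle was calculated. The ring that forms runs through C2, O3, C1, the nitrogen and the methylene, a five-membered ring.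

The forecaster had the drawing, the kind of step, the method and a note on the starting form, and no number. The forecaster took the phosphine for a strong donor that held gold firmly, left the bound alkyne somewhat less electrophilic, and by its bulk pushed the metal toward C5, which helped the slippage that attack at C2 requires. It reasoned that the amide already kept O3 within reach of the propargyl arm, and that the sulfur-bearing thiophene fed the carbonyl, with the nitrile and chloroaryl group tempering this a little. It judged that ring closure with some strain, a bending alkyne and lost contacts between substrate and ligand pointed to a moderate barrier. The saddle point was pictured as fairly early, with the new bond still long yet gold already slid largely onto C5. The forecaster expected a clearly downhill step from a new carbon-oxygen sigma bond, a firm gold-vinyl sigma bond and a charge spread over the oxazolinium ring and thiophene, even with the pi bond lost.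

Now we fill in the board, and we begin at O3. C2-O3 moves from 2.01 Å at the transition state to 1.47 Å at the end. The guess of 2.05 Å for C2-O3 in the transition structure lay 0.04 Å too long. How far does gold travel from C2? Au6-C2 moves from 2.31 Å through 2.89 Å in the transition state to 2.98 Å. The guess of 2.70 Å for Au6-C2 at the transition state ended up 0.19 Å too short. And what happens at C5, the carbon that keeps the gold? At the start Au6-C5 is 2.24 Å, at the transition state 2.11 Å, at the end 2.06 Å. The angle Au6-C5-C2 runs from 77° through 116° at the transition state to 123°. What becomes of the alkyne and the carbonyl? At the saddle point C5-C2 stands at 1.25 Å; it is 1.22 Å at the start and 1.31 Å at the end. At the start O3-C1 is 1.22 Å, at the saddle point 1.24 Å, at the end 1.30 Å. At the transition state the angle P4-Au6-C5 is 161°, at the end 177°.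

OrbMol v2 was fitted to ωB97M-V/def2-TZVPD, and a small network trained at this level on like steps corrected the electronic energies. We turn now to the energy column of our board. Gas-phase electronic energy is meant, counted from the starting minimum. Our board reads a barrier of 20.2 kcal/mol. The path was followed from a single starting conformer. The forecast of 11.0 kcal/mol for the barrier was 9.2 kcal/mol too low. The end lies 1.6 kcal/mol above the start. We write beside it 18.6 kcal/mol for the reverse step. The guess for end minus start, -17.0 kcal/mol, was 18.6 kcal/mol too low.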